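`CO[C:8]1=[C:2](C(C)(C)C)[CH2:1][C:3](=O)[O:4][CH2:5]1`

Look at what sits on and next to the reacting atoms. The ring as drawn holds six atoms: C8, C2, C1, C3, O4 and C5. C3 carries the carbonyl oxygen and is joined to the ring oxygen O4, so the ester group is part of the ring. C1 and C5 are methylene carbons. C2 bears a tert-butyl group, C8 bears a methoxy group, and a double bond joins C2 to C8.

Which bonds must change? Here is the reaction as drawn: `CO[C:8]1=[C:2](C(C)(C)C)[CH2:1][C:3](=O)[O:4][CH2:5]1>>CO[C:8]([C:2](C(C)(C)C)=[CH2:1])=[CH2:5].O=[C:3]=[O:4]`. Read it from left to right: C1-C3 breaks, C5-O4 breaks, and carbon dioxide leaves. C1-C2 and C8-C5 each rise to a double bond, O4-C3 rises to a double bond, and C2-C8 drops to a single bond. As drawn, from left to right, this step is a retro-hetero-Diels-Alder loss of carbon dioxide from a 3,6-dihydro-2-pyranone to a diene.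

The saddle point and the minima on both sides were optimised at B3LYP-D3(BJ)/def2-SVP in the gas phase, and every other level here is a single point on those geometries. What is still open? How high is the barrier at each level, how far does the number differ from level to level, and what is the reaction energy at each one? What follows is electronic energy at B3LYP-D3(BJ)/def2-SVP in the gas phase wherever nothing else is named, with each barrier counted from the reactant at its lowest located minimum.

You take the shifts before the barriers. What does a new basis set do with the functional kept? Going from B3LYP-D3(BJ)/def2-SVP to B3LYP-D3(BJ)/def2-TZVP//B3LYP-D3(BJ)/def2-SVP, in electronic energy in the gas phase, lowers the barrier, counted from the reactant at its lowest located minimum, by 2.3 kcal/mol. Now you change the functional and stay on that basis set. Going from B3LYP-D3(BJ)/def2-SVP to M06-2X/def2-TZVP//B3LYP-D3(BJ)/def2-SVP, in electronic energy in the gas phase, raises the barrier, counted from the reactant at its lowest located minimum, by 8.4 kcal/mol. The next functional comes with the same basis set: going from B3LYP-D3(BJ)/def2-SVP to ωB97M-V/def2-TZVP//B3LYP-D3(BJ)/def2-SVP, in electronic energy in the gas phase, raises the barrier, counted from the reactant at its lowest located minimum, by 6.6 kcal/mol. One functional remains, and you meet it on two basis sets. On the basis set of the geometry's own level, going from B3LYP-D3(BJ)/def2-SVP to ωB97X-D/def2-SVP//B3LYP-D3(BJ)/def2-SVP, in electronic energy in the gas phase, raises the barrier, counted from the reactant at its lowest located minimum, by 8.1 kcal/mol. On the basis set of the other levels, going from B3LYP-D3(BJ)/def2-SVP to ωB97X-D/def2-TZVP//B3LYP-D3(BJ)/def2-SVP, in electronic energy in the gas phase, raises the barrier, counted from the reactant at its lowest located minimum, by 5.7 kcal/mol.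

So how high is the barrier itself? In the calculation, starting from the geometry's own level and taking the others in the same order, keeping the structures of the saddle point and of the minima on both sides as B3LYP-D3(BJ)/def2-SVP gave them, the barrier in electronic energy above the reactant at its lowest located minimum in the gas phase is 36.3 kcal/mol at B3LYP-D3(BJ)/def2-SVP, 34.0 kcal/mol at B3LYP-D3(BJ)/def2-TZVP, 44.7 kcal/mol at M06-2X/def2-TZVP, 42.8 kcal/mol at ωB97M-V/def2-TZVP, 44.3 kcal/mol at ωB97X-D/def2-SVP and 42.0 kcal/mol at ωB97X-D/def2-TZVP.

And the two ends of the path, how do they compare? The calculation has a reaction energy in electronic energy between the separate, relaxed molecules of the two sides at B3LYP-D3(BJ)/def2-SVP in the gas phase that comes to -1.6 kcal/mol, and the next level in line has a reaction energy in electronic energy between the separate, relaxed molecules of the two sides at B3LYP-D3(BJ)/def2-TZVP//B3LYP-D3(BJ)/def2-SVP in the gas phase that comes to -7.8 kcal/mol. The two levels after those bring a reaction energy in electronic energy between the separate, relaxed molecules of the two sides at M06-2X/def2-TZVP//B3LYP-D3(BJ)/def2-SVP in the gas phase that comes to -2.9 kcal/mol and a reaction energy in electronic energy between the separate, relaxed molecules of the two sides at ωB97M-V/def2-TZVP//B3LYP-D3(BJ)/def2-SVP in the gas phase that comes to -2.9 kcal/mol. The remaining pair of levels brings a reaction energy in electronic energy between the separate, relaxed molecules of the two sides at ωB97X-D/def2-SVP//B3LYP-D3(BJ)/def2-SVP in the gas phase that comes to 1.7 kcal/mol and a reaction energy in electronic energy between the separate, relaxed molecules of the two sides at ωB97X-D/def2-TZVP//B3LYP-D3(BJ)/def2-SVP in the gas phase that comes to -4.2 kcal/mol.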